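Three drawn bonds have to change in `COC(=O)[C:7]1([Se@@:5](C)=[O:3])CC[CH2:2]1>>COC(=O)[C:7]1=[CH:2]CC1.C[Se:5][OH:3]`: H2-O3 has to form, while H2-C2 and C7-Se5 have to break. As drawn, from left to right, this step is a selenoxide syn elimination.

Now read the left-hand structure with me. C7 belongs to a ring of four carbons and carries the ester group and the selenium atom Se5. Se5 bears a methyl group and is drawn with a double bond to O3. C2 is the ring neighbour of C7, and it carries H2. So you can trace the whole change with your finger: O3 takes H2 from C2, Se5 leaves C7, C2-C7 rises to a double bond, and Se5-O3 drops to a single bond. On the right you then have two products, the four-membered ring with its ester group on C7, and a small selenium species in which O3 holds the former H2. At the saddle point, the reacting atoms form a ring of five atoms, and the carbonyl group on C7 is s-cis.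

What do you want to know about this saddle point? How high is it? From what point do you count? How far does the figure move with the level of theory, and how far with a surrounding medium?

We need a convention before any energy. The setting, unless another is named: electronic energy, ωB97M-V/def2-TZVP//B3LYP-D3(BJ)/def2-SVP, the gas phase, with a barrier measured from the reactant at its lowest located minimum. For this step the calculation finds a barrier of 27.1 kcal/mol at ωB97M-V/def2-TZVP//B3LYP-D3(BJ)/def2-SVP in the gas phase, in electronic energy, above the reactant at its lowest located minimum.

Is there a second place to start the count? Yes: the reactant is a single molecule, and the path has a minimum of its own at its reactant end. From that point you read a barrier of 27.1 kcal/mol at ωB97M-V/def2-TZVP//B3LYP-D3(BJ)/def2-SVP in the gas phase, in electronic energy, above the minimum at the reactant end of the path.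

Next, keep the structures and change the level. One set of structures, the saddle point and the minima on both sides as optimised at B3LYP-D3(BJ)/def2-SVP, gives a barrier in electronic energy above the reactant at its lowest located minimum in the gas phase of 17.4 kcal/mol at B3LYP-D3(BJ)/def2-SVP, 20.4 kcal/mol at B3LYP-D3(BJ)/def2-TZVP, 19.0 kcal/mol at PBE0-D3(BJ)/def2-SVP, 23.4 kcal/mol at ωB97X-D/def2-SVP and 27.1 kcal/mol at ωB97M-V/def2-TZVP.

Now compare each with the level that produced the geometries. Take the first case: from B3LYP-D3(BJ)/def2-SVP to B3LYP-D3(BJ)/def2-TZVP//B3LYP-D3(BJ)/def2-SVP the barrier, counted from the reactant at its lowest located minimum, rises by 3.0 kcal/mol; both barriers are in electronic energy in the gas phase. Here is the second: from B3LYP-D3(BJ)/def2-SVP to PBE0-D3(BJ)/def2-SVP//B3LYP-D3(BJ)/def2-SVP the barrier, counted from the reactant at its lowest located minimum, rises by 1.6 kcal/mol; both barriers are in electronic energy in the gas phase. And the third: from B3LYP-D3(BJ)/def2-SVP to ωB97X-D/def2-SVP//B3LYP-D3(BJ)/def2-SVP the barrier, counted from the reactant at its lowest located minimum, rises by 6.0 kcal/mol; both barriers are in electronic energy in the gas phase.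

What about a medium? You have two solvents, each with two continuum models. Going from the gas phase to a conductor-like polarizable continuum model of acetonitrile at B3LYP-D3(BJ)/def2-SVP, in electronic energy, raises the barrier, counted from the reactant at its lowest located minimum, by 2.6 kcal/mol. With the second model of that solvent, going from the gas phase to the SMD (solvation model based on density) continuum model of acetonitrile at B3LYP-D3(BJ)/def2-SVP, in electronic energy, raises the barrier, counted from the reactant at its lowest located minimum, by 2.3 kcal/mol. For the other solvent, going from the gas phase to a conductor-like polarizable continuum model of toluene at B3LYP-D3(BJ)/def2-SVP, in electronic energy, raises the barrier, counted from the reactant at its lowest located minimum, by 1.4 kcal/mol. Its second model completes the set: going from the gas phase to the SMD (solvation model based on density) continuum model of toluene at B3LYP-D3(BJ)/def2-SVP, in electronic energy, raises the barrier, counted from the reactant at its lowest located minimum, by 1.1 kcal/mol.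

Where does the step lead? The path ends with a reaction energy of -3.3 kcal/mol at B3LYP-D3(BJ)/def2-SVP in the gas phase, in electronic energy, between the minima at the two ends of the path. The step also has a reaction energy of -0.6 kcal/mol at ωB97M-V/def2-TZVP//B3LYP-D3(BJ)/def2-SVP in the gas phase, in electronic energy, between the minima at the two ends of the path.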